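Study notes, ring opening with loss of sulfur dioxide.

Reactant end of the path: `O=[S:3]1(=O)[CH2:4][CH:8]=[C:2](c2cccnc2)[CH2:1]1`. Five-membered ring, made of one sulfur and four carbons. S3 carries two oxygens and has two ring neighbours, the methylene carbons C4 and C1. C4 is joined to C8, C8 has a double bond to C2, and C2 is joined to C1, which closes the ring. C2 also bears the pyridine ring, the one substituent on the ring carbons.

Product end: `O=[S:3]=O` and the diene `[CH2:4]=[CH:8][C:2](=[CH2:1])c1cccnc1`. Reading across the two drawings, S3 leaves with both of its oxygens. C4-S3 breaks. C1-S3 breaks. The carbon chain that remains runs C4, C8, C2, C1, with C4 and C1 as its methylene ends. C4-C8 rises to a double bond. C2-C1 rises to a double bond. C8-C2 drops to a single bond. Nothing new forms between atoms that were unbonded in the ring. The pyridine ring stays on C2 throughout the drawing.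

So the open points for these notes are these. How high is the barrier? Where on the path does the transition state lie? How many stages does the path have? And do the two carbon-sulfur bonds change together or one after the other?

Conventions, to keep straight when I reread this: energies are given in electronic energy at B3LYP-D3(BJ)/def2-SVP in the gas phase, unless something else is named, and a barrier is counted from the minimum at the reactant end of the path. Also, charges are IAO charges and bond orders are Wiberg bond orders in the IAO basis.

What to look at along the way is the pair of distances from S3 to C4 and to C1, with their bond orders. Here is the pair near the start of the stretch: at 2% of the stretch of the path in which the bonds change the electronic energy at B3LYP-D3(BJ)/def2-SVP in the gas phase is 6.9 kcal/mol above the minimum at the reactant end of the path, with C4-S3 at 1.89 Å (bond order 0.70), C1-S3 at 1.85 Å (0.72).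

Next, the top of the profile. The climb comes out as a barrier of 19.5 kcal/mol in electronic energy above the minimum at the reactant end of the path at B3LYP-D3(BJ)/def2-SVP in the gas phase. Right beside it goes a barrier of 33.5 kcal/mol in electronic energy above the minimum at the reactant end of the path at ωB97M-V/def2-TZVP//B3LYP-D3(BJ)/def2-SVP in the gas phase.

Where does that top sit on the path? The transition state comes at 50% of the stretch of the path in which the bonds change, and judged by how far the bond changes have come, the transition state is central. And the number of stages? In the calculation, the path has a single stage.

Now the two bonds to sulfur, each taken on its own count. C4-S3 is half changed at 41% of the stretch of the path in which the bonds change, and C1-S3 is half changed at 56% of that stretch. At the saddle point itself the comparison reads like this: at the transition state, C1-S3 is less advanced than C4-S3.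

Then on toward sulfur dioxide and the diene, with the same two distances from S3 to look at. At 97% of the stretch of the path in which the bonds change the electronic energy at B3LYP-D3(BJ)/def2-SVP in the gas phase is 8.4 kcal/mol above the minimum at the reactant end of the path, with C4-S3 at 2.95 Å (bond order 0.04), C1-S3 at 2.68 Å (0.10).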